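I start with the bonds to make and break in `C/[CH:3]=[CH:1]/[CH:8]=[CH:9]/C.Clc1ccccc1[CH:2]=[O:7]>>C[C@@H:3]1[CH:1]=[CH:8][C@H:9](C)[O:7][C@H:2]1c1ccccc1Cl`. C3-C2 forms. C9-O7 forms. C2-O7 drops to a single bond. C3-C1 drops to a single bond, and C8-C9 drops to a single bond as well. C1-C8 rises to a double bond. C3 and C9 each carry a methyl group, and C2 carries the chlorinated benzene ring. The product holds a ring of six atoms, with O7 between C9 and C2. The step drawn here, read from left to right, is a hetero-Diels-Alder reaction of a diene with a heterodienophile.

Now the structures behind the numbers. The saddle point and the minima on both sides were optimised at B3LYP-D3(BJ)/def2-SVP. At that saddle point the reacting atoms form a ring of six atoms, and the shape is exo. Every other level I use is a single point on those geometries. How high is the barrier at the geometry's own level? What reaction energy goes with it? How far do both numbers differ from level to level?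

Unless the sentence names something else, read every energy as electronic energy at B3LYP-D3(BJ)/def2-SVP in the gas phase and every barrier as measured from the separated molecules. For this diene and this aldehyde, the calculation gives a barrier of 18.1 kcal/mol at B3LYP-D3(BJ)/def2-SVP in the gas phase, in electronic energy, above the separated molecules. The step comes with a -22.0 kcal/mol reaction energy at B3LYP-D3(BJ)/def2-SVP in the gas phase, in electronic energy, between the separate, relaxed molecules of the two sides.

I take the dispersion term out next, which leaves B3LYP/def2-SVP. The computed climb is now a barrier of 29.7 kcal/mol at B3LYP/def2-SVP//B3LYP-D3(BJ)/def2-SVP in the gas phase, in electronic energy, above the separated molecules. Beside it stands a -11.7 kcal/mol reaction energy at B3LYP/def2-SVP//B3LYP-D3(BJ)/def2-SVP in the gas phase, in electronic energy, between the separate, relaxed molecules of the two sides. At B3LYP-D3(BJ)/def2-SVP, in electronic energy, the D3(BJ) dispersion term lowers the barrier, counted from the separated molecules, by 11.6 kcal/mol.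

I put the dispersion term back and swap the basis set. The saddle point now sits at a barrier of 18.2 kcal/mol at B3LYP-D3(BJ)/6-31G(d)//B3LYP-D3(BJ)/def2-SVP in the gas phase, in electronic energy, above the separated molecules. The two sides of the step are separated by a -21.5 kcal/mol reaction energy at B3LYP-D3(BJ)/6-31G(d)//B3LYP-D3(BJ)/def2-SVP in the gas phase, in electronic energy, between the separate, relaxed molecules of the two sides. With B3LYP-D3(BJ)/def2-SVP as the reference, B3LYP-D3(BJ)/6-31G(d)//B3LYP-D3(BJ)/def2-SVP moves the barrier, counted from the separated molecules, by no more than 0.1 kcal/mol, in electronic energy in the gas phase: the two values count as about the same.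

Now I swap the functional and keep the basis set of the geometry's own level. The climb comes out as a barrier of 16.3 kcal/mol at PBE0-D3(BJ)/def2-SVP//B3LYP-D3(BJ)/def2-SVP in the gas phase, in electronic energy, above the separated molecules. The step carries a -30.0 kcal/mol reaction energy at PBE0-D3(BJ)/def2-SVP//B3LYP-D3(BJ)/def2-SVP in the gas phase, in electronic energy, between the separate, relaxed molecules of the two sides. With B3LYP-D3(BJ)/def2-SVP as the reference, PBE0-D3(BJ)/def2-SVP//B3LYP-D3(BJ)/def2-SVP gives a barrier, counted from the separated molecules, that is 1.8 kcal/mol lower, in electronic energy in the gas phase.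

Two levels remain, and each changes functional and basis set at once. I take ωB97M-V/def2-TZVP now. The same saddle point stands at a barrier of 23.4 kcal/mol at ωB97M-V/def2-TZVP//B3LYP-D3(BJ)/def2-SVP in the gas phase, in electronic energy, above the separated molecules. With it goes a -25.3 kcal/mol reaction energy at ωB97M-V/def2-TZVP//B3LYP-D3(BJ)/def2-SVP in the gas phase, in electronic energy, between the separate, relaxed molecules of the two sides. With B3LYP-D3(BJ)/def2-SVP as the reference, ωB97M-V/def2-TZVP//B3LYP-D3(BJ)/def2-SVP gives a barrier, counted from the separated molecules, that is 5.3 kcal/mol higher, in electronic energy in the gas phase.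

I finish with ωB97X-D/def2-TZVP. Here the climb is a barrier of 25.6 kcal/mol at ωB97X-D/def2-TZVP//B3LYP-D3(BJ)/def2-SVP in the gas phase, in electronic energy, above the separated molecules. The step has a -22.6 kcal/mol reaction energy at ωB97X-D/def2-TZVP//B3LYP-D3(BJ)/def2-SVP in the gas phase, in electronic energy, between the separate, relaxed molecules of the two sides. With B3LYP-D3(BJ)/def2-SVP as the reference, ωB97X-D/def2-TZVP//B3LYP-D3(BJ)/def2-SVP gives a barrier, counted from the separated molecules, that is 7.5 kcal/mol higher, in electronic energy in the gas phase.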